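The forecaster had before it the two drawn structures, the list of bonds that change, and the method to be applied; it had no geometry of the saddle point, no energy and no frequency. The reactant is `C=C/C=C\CF`, the product `C/C=C\C=C/F`, and with labels on the reacting atoms the step reads `F[CH2:2]/[CH:4]=[CH:5]\[CH:3]=[CH2:1]>>F/[CH:2]=[CH:4]\[CH:5]=[CH:3]/[CH3:1]`. What can be read off the drawings is plain enough. C2 is the saturated carbon that carries the fluorine and H2. C1 is the terminal methylene carbon at the other end of the chain. H2-C2 breaks and H2-C1 forms. C2-C4 rises to a double bond and C4-C5 drops to a single bond. C5-C3 rises to a double bond and C3-C1 drops to a single bond. In the product C1 is a methyl carbon, and the fluorine stands on a carbon of the shifted diene. The five carbons and H2 make up a ring of six atoms in the course of the transfer.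

From this the forecaster reasoned toward a hydrogen shared between the two terminal carbons. It expected H2 to sit at roughly equal distances from C2 and C1. The forecaster judged that the fluorine on C2 would be the only perturbation of an otherwise plain pentadiene shift. It reasoned that the inductive pull of fluorine on C2 should work against the shift, and it thought that donation from the fluorine lone pairs into the flattening C2 would compensate. The forecaster therefore expected a barrier close to that of the unsubstituted diene, and it thought that holding the chain in the cyclic arrangement would add to the free-energy cost. On the position of the saddle point, the forecaster assumed that the step would be close to thermoneutral, so that the transition state should be central. For the two bonds to H2 it guessed that the breaking one would be slightly the longer.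

Turning to the geometry of the located saddle point, the calculation gives 1.42 Å for H2-C1 and 1.43 Å for H2-C2 at the transition state. For scale, it gives H2-C2 measuring 1.10 Å at the reactant end of the path and H2-C1 measuring 1.10 Å at the product end of the path. The stationary point has a single imaginary frequency of 1528i cm-1, and within that mode H2-C1 makes up 50% of the stretching of the two forming and breaking bonds in the imaginary mode.

How far the electronic reorganisation has gone is a separate question from distance. For what comes next, the bond orders are of Wiberg's kind, in the IAO basis and the charges are IAO charges, at B3LYP-D3(BJ)/def2-SVP. The calculation finds H2-C1 with a bond order of 0.47 at the transition state and H2-C2 with a bond order of 0.46. Along the carbon chain it finds C2-C4 with a bond order of 1.34, C4-C5 with a bond order of 1.47 and C5-C3 with a bond order of 1.45; the remaining link is C3-C1 with a bond order of 1.39. As an overall gauge of progress, the two forming and breaking bonds have made 50% of their change in bond order on average, and the calculation assigns a synchronicity of 0.97 at the transition state. As to the form of the path, the path has a single stage. The migrating atom itself carries a charge of 0.13 e on H2 at the reactant end of the path and a charge of 0.13 e on H2 at the transition state.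

The energies need a convention: barriers are counted from the reactant at its lowest located minimum; unless something else is named they are given in free energy (harmonic, 1 atm), in the gas phase, at M06-2X/def2-TZVP//B3LYP-D3(BJ)/def2-SVP. With that fixed, the calculation gives a 37.1 kcal/mol barrier in free energy (harmonic, 1 atm) above the reactant at its lowest located minimum at M06-2X/def2-TZVP//B3LYP-D3(BJ)/def2-SVP in the gas phase. For the balance between the two sides it gives a reaction energy of -4.6 kcal/mol in free energy (harmonic, 1 atm) between the separate, relaxed molecules of the two sides at M06-2X/def2-TZVP//B3LYP-D3(BJ)/def2-SVP in the gas phase. At this level the step runs further downhill than the nearly thermoneutral one that the forecaster assumed.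

The guesses can now be taken one at a time. On the height of the climb, the blind forecast of 36.0 kcal/mol for the barrier in free energy (harmonic, 1 atm) above the reactant at its lowest located minimum at M06-2X/def2-TZVP//B3LYP-D3(BJ)/def2-SVP in the gas phase came out 1.1 kcal/mol too low, which counts as a hit. On where the saddle point lies along the way, the blind forecast that the transition state would be central holds: the transition state is central. For the bond being made, the blind forecast of 1.42 Å for H2-C1 at the transition state came out exactly right, which counts as a hit. For the bond being given up, the forecast of 1.45 Å for H2-C2 came out 0.02 Å too long, which counts as a hit.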